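`CN(C)[c:8]1nc[cH:4][n:5][n:6]1.c1cncc([C:7]#[CH:9])c1`

Groups at the reacting atoms, straight off the drawing: the dimethylamino group sits on C8 of the triazine, C4 carries a hydrogen, and on the alkyne C7 carries a pyridine ring while C9 carries a hydrogen. The whole thing as drawn: `CN(C)[c:8]1nc[cH:4][n:5][n:6]1.c1cncc([C:7]#[CH:9])c1>>CN(C)[c:8]1nc[cH:4][c:7](-c2cccnc2)[cH:9]1.[N:5]#[N:6]`. The step drawn here, read from left to right, is a Diels-Alder reaction of a triazine or pyridazine with an alkyne in which dinitrogen leaves in the same kinetic step. From the saddle point the path followed at this level leads down to the aromatic ring and dinitrogen and passes the bicyclic adduct's geometry without stopping at a minimum.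

Now the atoms, for later me. `CN(C)[c:8]1nc[cH:4][n:5][n:6]1` is a six-membered ring of three nitrogens and three carbons. N5 and N6 are neighbours, C8 is bonded to N6, C4 is bonded to N5, and the other way round the ring C8 reaches C4 through an unlabelled nitrogen and an unlabelled carbon bearing a hydrogen. `[CH:9]#[C:7]c1cccnc1` is a terminal alkyne: C7 and C9 share the triple bond, and the pyridine ring is attached to C7 through a ring carbon with one carbon between it and the ring nitrogen. Two bonds form, C8-C9 and C4-C7, and the two alkyne carbons bridge C8 and C4. Two bonds break, C8-N6 and N5-C4, which cuts N5 and N6 out of the ring as `[N:5]#[N:6]`, and N6-N5 ends as its triple bond. New in `CN(C)[c:8]1[cH:9][c:7](-c2cccnc2)[cH:4]cn1` is a pyridine ring that holds C8, C9, C7 and C4; C9-C7, the triple bond of the alkyne, is now a ring bond, C8 bears the dimethylamino group next to C9, and C7 bears the pyridine ring of the alkyne.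

Both barriers are electronic energies in the gas phase, counted from the separated molecules, on geometries from B3LYP-D3(BJ)/def2-SVP. -1.5 kcal/mol: by so much this step's barrier moves from M06-2X/def2-TZVP, 28.8 kcal/mol, to ωB97M-V/def2-TZVP, 27.3 kcal/mol. Eight of ten of the 296 steps of its class computed alike show a move between -1.0 kcal/mol and -0.1 kcal/mol, with a median of -0.5 kcal/mol: this step lies under the lower end of that span. Little comes from the class's median move, -0.5 kcal/mol, so look to the allowance; for a next step computed alike expect the barrier at ωB97M-V/def2-TZVP within 0.5 kcal/mol of its barrier at M06-2X/def2-TZVP plus the class's median: for eight of ten or more of the counted steps the allowance was enough. Before anything is added, this step's two barriers stand 1.5 kcal/mol apart; the sum comes to 28.3 kcal/mol with the median, 1.0 kcal/mol away: outside the allowance. This step does not belong to the 296 steps counted.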